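The groups on the reacting atoms can be read straight off the drawing: `CO/[CH:3]=[CH:9]/COC/[CH:1]=[CH:2]/[CH:5]=[CH2:8]>>CO[C@@H:3]1[CH2:8][CH:5]=[CH:2][C@@H:1]2COC[C@H:9]21`.

The step drawn here, read from left to right, is an intramolecular Diels-Alder reaction.

Start at C3, which carries a methoxy group and one hydrogen and is joined by a double bond to C9. C9 carries one hydrogen and the tether. That tether runs from C9 through a methylene, an ether oxygen and a second methylene to C1, three atoms in all, and it is the one link between the two reacting parts of the molecule. C1 is one end of the diene, which runs over C1, C2, C5 and C8: a double bond between C1 and C2, the single bond C5-C2, and a double bond between C5 and C8. C1 carries the tether and one hydrogen, C2 and C5 carry one hydrogen each, and C8 is a methylene end with two hydrogens.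

Two bonds form in this step. C8-C3 joins the methylene end of the diene to the carbon with the methoxy group, and C1-C9 joins the two carbons that hold the tether. C3-C9 drops to a single bond. C8-C5 drops to a single bond, C2-C1 drops to a single bond, and C5-C2 rises to a double bond. Nothing leaves the molecule, and the tether atoms keep their bonds as drawn.

The product `CO[C@@H:3]1[CH2:8][CH:5]=[CH:2][C@@H:1]2COC[C@H:9]21` has two new rings that share the C1-C9 bond. One is a six-membered carbon ring with a single double bond, and the other is a five-membered ring that holds the ether oxygen. C3 now bears the methoxy group and one hydrogen inside the carbon ring, C8 is a ring methylene, and C1 and C9 each bear one hydrogen at the ring fusion. C3, C1 and C9 are drawn as stereocentres.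

In this class one molecule passes through the saddle point; level, geometries and harmonic frequencies: B3LYP-D3(BJ)/def2-SVP; an ideal gas, 298.15 K, 1 atm; barriers count from the reactant at its lowest located minimum. The Gibbs free energy of activation is the electronic barrier plus the changes in zero-point energy and thermal enthalpy, plus the entropy term, which is minus the temperature times the change in entropy. A correction of +3.1 kcal/mol leads from 29.0 kcal/mol in electronic energy to 32.1 kcal/mol in free energy. By itself the entropy term is +3.8 kcal/mol: on one molecule's way to the saddle point, translation and nearly all rotation stay as they were. Four in five of 338 counted reactions of the class show a correction from +2.8 kcal/mol to +5.1 kcal/mol, median +4.1 kcal/mol; here it lies inside that range. A margin of 1.3 kcal/mol around the electronic barrier plus 4.1 kcal/mol took in at least four in five of these reactions: keep it for a further reaction. Here: 29.0 kcal/mol plus 4.1 kcal/mol makes 33.1 kcal/mol, against 32.1 kcal/mol computed: 1.0 kcal/mol apart, inside the margin.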